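Which bonds are made and broken in `O=[S@:7]1[O:1][CH2:5][CH:8]=[CH:4][C@@H:3]1c1ccc(Br)cc1>>O=[S:7]=[O:1].Brc1ccc(/[CH:3]=[CH:4]/[CH:8]=[CH2:5])cc1`, and how high is the barrier of this step?

C3-S7 and C5-O1 are the two bonds that break. The step drawn here, read from left to right, is a retro-hetero-Diels-Alder loss of sulfur dioxide from a sultine to a diene. The reactant is a ring of six atoms: S7, O1, C5, C8, C4 and C3. S7 stands between O1 and C3 and carries one further oxygen outside the ring, joined by a double bond. O1 links S7 to C5, a methylene carbon. C5 is joined to C8, and C4-C8 is the one carbon-carbon double bond of the ring. C8 and C4 each carry one hydrogen. C4 is joined to C3, which bears one hydrogen and a para-bromophenyl group and closes the ring to S7. As drawn, C3 and S7 are both stereocentres.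

Cutting C3-S7 and C5-O1 parts the ring into a sulfur fragment, holding S7 and O1, and a chain of four carbons, C3, C4, C8 and C5. No new bond joins atoms that were apart; what is made here is double bonds. C3-C4 rises to a double bond, C8-C5 rises to a double bond, O1-S7 rises to a double bond, and C4-C8 drops to a single bond. At the saddle point the reacting atoms form a ring of six atoms, and the transition state is exo.

Sulfur dioxide leaves with S7 bearing two double-bonded oxygens, O1 among them. The new diene is an open chain: C3 keeps its para-bromophenyl group and its hydrogen, the C3-C4 double bond is drawn trans, and C5 is a terminal methylene.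

On geometries from B3LYP-D3(BJ)/def2-SVP throughout: electronic energies in the gas phase, with barriers from the reactant at its lowest located minimum. From B3LYP/def2-SVP to B3LYP-D3(BJ)/def2-SVP this step's barrier goes from 16.9 kcal/mol to 17.7 kcal/mol: by +0.8 kcal/mol. The class's own record, 82 steps computed alike: a median move of -0.5 kcal/mol, eight of ten from -2.0 kcal/mol to +0.2 kcal/mol: this step lies over the upper end of that span. The class's median move, -0.5 kcal/mol, is small: what counts on a next step of this class computed alike is the allowance: the barrier at B3LYP/def2-SVP with the median added came within 1.5 kcal/mol of the barrier at B3LYP-D3(BJ)/def2-SVP in eight of ten or more of these steps. This step's own sum, 16.4 kcal/mol, misses its barrier at B3LYP-D3(BJ)/def2-SVP by 1.3 kcal/mol: within the allowance; that allowance is the span's longer side: a step can lie beyond the nearer end of the span and within the allowance; taken as it is, the barrier at B3LYP/def2-SVP misses that at B3LYP-D3(BJ)/def2-SVP by 0.8 kcal/mol; this step is one of the 82 steps counted.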